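`N#C[CH2:2][C:8]#[N:5]`

I start with the bonds. C8-C2 breaks. N5-C2 forms. That is all the step asks of the skeleton.

I write down the reactant, `N#C[CH2:2][C:8]#[N:5]`. C2 is a methylene carbon with a cyano group on each side. One of these groups is C8 and N5, joined by a triple bond, with C8 attached to C2. The other cyano group carries no labels and keeps its place.

Now the product, `N#C[CH2:2][N+:5]#[C-:8]`. The labelled group has turned round. N5 is attached to C2 and carries a formal positive charge. C8 is terminal and carries a formal negative charge. The triple bond between C8 and N5 is drawn the same on both sides, so I leave it alone.

The whole change is then `N#C[CH2:2][C:8]#[N:5]>>N#C[CH2:2][N+:5]#[C-:8]`. One group, one methylene carbon, one bond exchanged for another. I commit to that and move on.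

What is open? How high is the saddle point above the reactant minimum? What does each level give for that height, on the same set of optimised structures? What separates the two minima in energy?

I need a convention before any energy comes in. For everything below, the level is B3LYP-D3(BJ)/def2-SVP in the gas phase and the energies are given in electronic energy, unless something else is named; a barrier is counted from the minimum at the reactant end of the path.

The barriers come next, one level after another. In the calculation, with the saddle point and the minima on both sides kept as optimised at B3LYP-D3(BJ)/def2-SVP, the barrier in electronic energy above the minimum at the reactant end of the path in the gas phase comes to 64.4 kcal/mol at B3LYP-D3(BJ)/def2-SVP, 60.3 kcal/mol at M06-2X/def2-TZVP and 59.3 kcal/mol at ωB97M-V/def2-TZVP.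

Now the two ends of the path. For the geometry's own level I note a 21.5 kcal/mol reaction energy in electronic energy between the minima at the two ends of the path at B3LYP-D3(BJ)/def2-SVP in the gas phase. The next level yields a 21.3 kcal/mol reaction energy in electronic energy between the minima at the two ends of the path at M06-2X/def2-TZVP//B3LYP-D3(BJ)/def2-SVP in the gas phase. The third level returns a 21.6 kcal/mol reaction energy in electronic energy between the minima at the two ends of the path at ωB97M-V/def2-TZVP//B3LYP-D3(BJ)/def2-SVP in the gas phase.

That leaves the shifts of the barrier against the geometry's own level. I keep the same order of levels. For the one, set against B3LYP-D3(BJ)/def2-SVP, M06-2X/def2-TZVP//B3LYP-D3(BJ)/def2-SVP lowers the barrier, counted from the minimum at the reactant end of the path, by 4.2 kcal/mol, both in electronic energy in the gas phase. For the other, set against B3LYP-D3(BJ)/def2-SVP, ωB97M-V/def2-TZVP//B3LYP-D3(BJ)/def2-SVP lowers the barrier, counted from the minimum at the reactant end of the path, by 5.1 kcal/mol, both in electronic energy in the gas phase.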